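I start with what is drawn: `[CH2:2]=[N+:7]=[N-:9].COC(OC)[C:4]1=[CH:8]CCC1>>COC(OC)[C@@:4]12CCC[C@@H:8]1[CH2:2][N:7]=[N:9]2`. C4 is a ring carbon, and it carries the acetal group with its two methoxy groups. C8 is its partner across the ring double bond, and it carries one hydrogen. The ring around them has five carbons. On the other molecule, C2 is the methylene end, N7 is the central nitrogen and N9 is the terminal one.

As drawn, from left to right, this step is a 1,3-dipolar cycloaddition of a diazo compound to an alkene.

I commit to the bonds. C2-C8 forms. N9-C4 forms. C8-C4 drops to a single bond, and C2-N7 drops to a single bond. The new ring holds C2, N7, N9, C4 and C8, five atoms, and it is fused to the old ring at C4 and C8.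

How hard should this be? The forecaster reasoned that a trisubstituted cyclic alkene should be less reactive than a simple terminal one. It expected the ring carbons to pyramidalize against some resistance. The forecaster concluded that the barrier should lie somewhat above that of the parent addition to an unsubstituted alkene. The forecaster argued that two sigma bonds replacing two pi bonds should make the step strongly downhill. It expected the ring junction and the quaternary carbon to take back some of that gain.

Now I need a number. Energies are given in electronic energy at ωB97M-V/def2-TZVP//B3LYP-D3(BJ)/def2-SVP in the gas phase and a barrier is counted from the separated molecules, unless something else is named. The calculation gives a barrier of 14.3 kcal/mol in electronic energy above the separated molecules at ωB97M-V/def2-TZVP//B3LYP-D3(BJ)/def2-SVP in the gas phase. The blind forecast of 18.0 kcal/mol for the barrier in electronic energy above the separated molecules at ωB97M-V/def2-TZVP//B3LYP-D3(BJ)/def2-SVP in the gas phase was 3.7 kcal/mol too high.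

Where do I count from? So far I have used the separated molecules. The complex of the two partners is the other zero. That zero yields a barrier of 19.3 kcal/mol in electronic energy above the complex of the two partners at ωB97M-V/def2-TZVP//B3LYP-D3(BJ)/def2-SVP in the gas phase.

I switch to the geometry's own level for the gap between those two zeros. Counted from the complex of the two partners the barrier in electronic energy at B3LYP-D3(BJ)/def2-SVP in the gas phase is 6.7 kcal/mol higher than counted from the separated molecules. The depth of the complex is no sharp number here: in a double-zeta basis close partners borrow each other's basis functions, and that lowers both the complex and the transition state by a few kcal/mol against the separated molecules.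

Next I keep the geometries and change the method. On the geometries optimised at B3LYP-D3(BJ)/def2-SVP, the saddle point's and those of the minima on both sides, the barrier in electronic energy above the separated molecules in the gas phase comes to 10.3 kcal/mol at B3LYP-D3(BJ)/def2-SVP, 12.9 kcal/mol at M06-2X/6-311+G(d,p), 9.9 kcal/mol at PBE0-D3(BJ)/def2-SVP and 14.3 kcal/mol at ωB97M-V/def2-TZVP. I take the shifts against the geometry's own level one at a time. Going from B3LYP-D3(BJ)/def2-SVP to M06-2X/6-311+G(d,p)//B3LYP-D3(BJ)/def2-SVP, in electronic energy in the gas phase, raises the barrier, counted from the separated molecules, by 2.6 kcal/mol. Then the other functional. Going from B3LYP-D3(BJ)/def2-SVP to PBE0-D3(BJ)/def2-SVP//B3LYP-D3(BJ)/def2-SVP, in electronic energy in the gas phase, moves the barrier, counted from the separated molecules, by 0.4 kcal/mol: the two values count as about the same.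

Solvent comes last, with two continuum models for each of two solvents. The barrier, counted from the separated molecules, rises by 1.2 kcal/mol on the way from the gas phase into a conductor-like polarizable continuum model of acetonitrile, at B3LYP-D3(BJ)/def2-SVP, in electronic energy. The barrier, counted from the separated molecules, moves by 0.5 kcal/mol on the way from the gas phase into the SMD (solvation model based on density) continuum model of acetonitrile, at B3LYP-D3(BJ)/def2-SVP, in electronic energy: the two values count as about the same. Now the second solvent. The barrier, counted from the separated molecules, moves by 0.7 kcal/mol on the way from the gas phase into a conductor-like polarizable continuum model of toluene, at B3LYP-D3(BJ)/def2-SVP, in electronic energy: the two values count as about the same. The barrier, counted from the separated molecules, moves by 0.2 kcal/mol on the way from the gas phase into the SMD (solvation model based on density) continuum model of toluene, at B3LYP-D3(BJ)/def2-SVP, in electronic energy: the two values count as about the same.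

Where does the step lead? The step has a reaction energy that comes to -42.7 kcal/mol in electronic energy between the separate, relaxed molecules of the two sides at ωB97M-V/def2-TZVP//B3LYP-D3(BJ)/def2-SVP in the gas phase. The blind forecast of -32.0 kcal/mol for the reaction energy in electronic energy between the separate, relaxed molecules of the two sides at ωB97M-V/def2-TZVP//B3LYP-D3(BJ)/def2-SVP in the gas phase was 10.7 kcal/mol too high. The path shows a reaction energy that comes to -36.8 kcal/mol in electronic energy between the minima at the two ends of the path at ωB97M-V/def2-TZVP//B3LYP-D3(BJ)/def2-SVP in the gas phase. The path also shows a reaction energy that comes to -30.2 kcal/mol in electronic energy between the minima at the two ends of the path at B3LYP-D3(BJ)/def2-SVP in the gas phase.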